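In `C[C:9](Cl)=[C:2]=O.CC(C)[CH:4]=[C:5]=O>>CC(C)[C@H:4]1[C:2](=O)[C@@:9](C)(Cl)[C:5]1=O`, C9-C5 forms and C2-C4 forms, while C9-C2 drops to a single bond and C4-C5 drops to a single bond. No link between two atoms is lost outright: the two carbon-carbon double bonds remain as single bonds, and both carbon-oxygen double bonds stand unchanged in the product. One partner, `C[C:9](Cl)=[C:2]=O`, is a ketene: C2 is its central carbon, double-bonded to oxygen and to C9, and C9 bears a methyl group and a chlorine atom. The other partner, `CC(C)[CH:4]=[C:5]=O`, is a ketene as well: C5 is double-bonded to oxygen and to C4, and C4 bears an isopropyl group and a hydrogen atom. Each new bond joins the carbonyl carbon of one ketene to the substituted carbon of the other: C5 pairs with C9, and C2 pairs with C4. In the product, `CC(C)[C@H:4]1[C:2](=O)[C@@:9](C)(Cl)[C:5]1=O`, the four-membered ring runs C4, C2, C9, C5 and back to C4. C4 and C9 stand opposite each other, as do C2 and C5, so the two carbonyl groups are separated by a ring carbon on either side. Counting neighbours gives the change at each atom: C2 and C5 each have two neighbours in the ketene and three in the ring, and C4 and C9 each have three neighbours in the ketene and four in the ring. No hydrogen moves and no atom leaves: the product holds every atom of both ketenes. All three structures are neutral, with no formal charge on any atom. How high is the barrier to this union of two ketenes?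

Each number in a solvent rests on single points at the gas-phase geometries, in electronic energy at B3LYP-D3(BJ)/def2-SVP, and is set against the gas phase; the barrier is counted from the complex of the two partners; up to 0.5 kcal/mol counts as about the same. The calculation finds a barrier of 19.7 kcal/mol in the gas phase for this step. Acetonitrile lowers the barrier by 3.4 kcal/mol in the conductor-like model and lowers it by 3.3 kcal/mol in SMD. The isopropyl group stands on C4 in both the reactant and the product. Toluene lowers the barrier by 1.7 kcal/mol in the conductor-like model and lowers it by 1.6 kcal/mol in SMD. The methyl group and the chlorine atom stand on C9 in both the reactant and the product. In the conductor-like model the barrier comes out 1.7 kcal/mol lower in acetonitrile than in toluene. Charges are IAO charges. The labelled atoms are C9 and C2 of `C[C:9](Cl)=[C:2]=O` and C4 and C5 of `CC(C)[CH:4]=[C:5]=O`; at them C9-C5 forms, C2-C4 forms, C9-C2 drops to a single bond and C4-C5 drops to a single bond. The labelled atoms bear 0.12 e less charge, whatever its sign, at the transition state than at the reactant end of the path. In every 100 steps computed alike whose labelled atoms bear over 0.10 e less charge, signs aside, at the transition state, acetonitrile in the conductor-like model lowers the barrier in 31, raises it in 33 and leaves it about the same in 36: this step belongs to the 31 with the lower barrier; in SMD acetonitrile lowers this step's barrier.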